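The cyanomethyl member: `CS[C:4](=[S:2])[O:5][CH2:1][CH2:9]CC#N>>CS[C:4]([SH:2])=[O:5].N#CC[CH:9]=[CH2:1]`. The 4-pyridyl member: `CS[C:4](=[S:2])[O:5][CH2:1][CH2:9]c1ccncc1>>CS[C:4]([SH:2])=[O:5].c1cc([CH:9]=[CH2:1])ccn1`. Each of the two reactions drawn here, read from left to right, is a Chugaev elimination.

The single change between the two structures is the group on C9: the cyanomethyl member carries a cyanomethyl group there, a methylene linked to a cyano group, and the 4-pyridyl member carries a pyridine ring bonded through the carbon opposite its nitrogen. The group thus sits directly on an atom at which a bond breaks. Everything else is shared. Each reactant is a xanthate ester: C4 bears a methylthio group, the doubly bonded sulfur S2 and the oxygen O5; O5 is bonded to the methylene carbon C1, and C1 to C9, which also bears the hydrogen H9. In both members H9-S2 forms, while H9-C9 and C1-O5 break. C9-C1 rises to a double bond, O5-C4 rises to a double bond, and C4-S2 drops to a single bond. The reacting atoms form a ring of six atoms at the transition state: S2, C4, O5, C1, C9 and H9. Both members give the same sulfur product, in which C4 bears the methylthio group, the doubly bonded oxygen O5 and S2 carrying the former H9. The second product is an alkene with its double bond between C9 and C1, still bearing the group on C9: allyl cyanide for the cyanomethyl member, the vinylpyridine for the 4-pyridyl member.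

The geometries come from the gas phase for both media; every barrier below is an electronic energy at B3LYP-D3(BJ)/def2-SVP; the two barriers have the same kind of zero: the reactant at its lowest located minimum; at 1.0 kcal/mol or less a gap counts as too close to call. For the cyanomethyl member the barrier in the gas phase is 41.0 kcal/mol, for the 4-pyridyl member it is 37.5 kcal/mol: the 4-pyridyl member has the lower barrier, by 3.5 kcal/mol. In a conductor-like polarizable continuum model of toluene the barrier is 40.4 kcal/mol for the cyanomethyl member and 37.3 kcal/mol for the 4-pyridyl member; the gap is 3.1 kcal/mol, and the lower barrier is the 4-pyridyl member's. Going from the gas phase to the conductor-like model of toluene, the barrier of the cyanomethyl member moves by -0.6 kcal/mol, that of the 4-pyridyl member by -0.2 kcal/mol; the 4-pyridyl member's barrier less the cyanomethyl member's makes a gap of -3.5 kcal/mol before the change and of -3.1 kcal/mol after, a move of 0.4 kcal/mol. Taking the counted pairs of the class together, 119 pairs of 134 reactions, 0.8 kcal/mol is the median size of a barrier's move and 0.3 kcal/mol that of a gap's; eight of ten gaps move by 0.6 kcal/mol or less; where the gap is called in the gas phase, in 86 pairs, the order holds in the conductor-like model of toluene in 80, turns in none and is too close to call in 6; this pair is one of those counted. Where a further pair of the class comes in, the gap in the gas phase stands for the gap in the conductor-like model of toluene, give or take 0.6 kcal/mol in eight cases of ten; a single barrier is another matter: its median move, 0.8 kcal/mol, is at least twice the gap's, 0.3 kcal/mol; how true the continuum model is lies outside these numbers. For this pair the gap's move is 0.4 kcal/mol: within the 0.6 kcal/mol that covers eight cases of ten; the order of the two holds, with the 4-pyridyl member the lower in the gas phase as in the conductor-like model of toluene.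

How often such an estimate holds was counted on some computed cases of the class; for further cases it may hold less often.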